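Start with what sits on the reacting atoms in `C[c:7]1[n:5][n:1](C2OCCO2)[c:3](=O)[o:2]1`. C7 carries a methyl group, its one substituent outside the ring. Its neighbour N5 carries no substituent: it is bonded to C7 and to N1 and to nothing else. N1 carries the second ring of the molecule, attached through a carbon that has two oxygens and one hydrogen on it. C3 carries a carbonyl oxygen outside the ring, an atom with no label of its own here. O2 sits between C3 and C7 and carries nothing further.

The reactant holds two rings of five atoms each, joined by a single bond. The second ring holds two oxygens and three carbons. The first ring runs from C7 to N5, N1, C3 and O2 and back to C7, so every labelled atom lies in it.

The whole step as drawn is `C[c:7]1[n:5][n:1](C2OCCO2)[c:3](=O)[o:2]1>>C[C:7]#[N+:5][N-:1]C1OCCO1.O=[C:3]=[O:2]`.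

As drawn, from left to right, this step is a loss of carbon dioxide from a 1,3,4-oxadiazol-2(3H)-one to a nitrile imine.

Two bonds break, and both are bonds of the labelled ring: C7-O2 breaks, and N1-C3 breaks. No bond forms between atoms that were apart in the reactant. On one side, C3-O2 links the two breaking bonds; on the other side, C7-N5 and N5-N1 link them. The ring therefore comes apart into two fragments, one holding C3 and O2, the other holding C7, N5 and N1.

The first fragment, with the carbonyl oxygen still on C3, is carbon dioxide, `O=[C:3]=[O:2]`. C3-O2 rises to a double bond, and C3 ends with two double bonds and no other neighbours.

The second fragment is the open chain `C[C:7]#[N+:5][N-:1]C1OCCO1`. C7 keeps its methyl group and now has N5 as its one other neighbour, and C7-N5 is drawn as a triple bond. N5 bears a formal positive charge and N1 a formal negative charge, whereas the reactant as drawn bears no formal charges. N1 keeps the second ring and has N5 as its one other neighbour. The bonds of the methyl group and of the second ring stay as drawn on both sides of the arrow.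

How far a bond has come means the share that it has made of its change in Wiberg bond order between the path's two ends; energies are electronic, at B3LYP-D3(BJ)/def2-SVP, in the gas phase, counted from the minimum at the reactant end of the path. This step's barrier is 53.9 kcal/mol and its reaction energy +38.7 kcal/mol. At the saddle point C7-O2 measures 2.46 Å (bond order 0.11) and N1-C3 measures 1.67 Å (bond order 0.61). There the two breaking bonds have come 68% of their way on the mean; in its class, 89 steps computed alike, the median is 70% and eight of ten lie between 68% and 70%: this step lies at the lower edge of that span, within a point of its end. Halved at the median of their reaction energies, +38.3 kcal/mol, these steps show a median of 70% at the saddle points of the less uphill half and of 69% in the other half: within a point of each other: in this class the two halves do not part; this step is of the more uphill half. Three classes computed alike, in the order of their median reaction energies, each with that median and with the median of how far the bonds have come at its saddle points: an addition of a singlet carbene to an alkyne (a cyclopropene forms), 112 steps: -65.7 kcal/mol, 25%; a transfer of two hydrogens from an amine borane to a carbonyl group, 151 steps: -16.4 kcal/mol, 38%; this step's class, 89 steps: +38.3 kcal/mol, 70%. Of every 100 steps of this step's class 99 have the bond in C7-O2's place further along at the saddle point, 0 the one in N1-C3's place, and in 1 the two are level or no call can be made; in this step C7-O2 is the further along. In this step's class the bonds have come within 2 points of the class's median in eight of ten or more of the steps: so much to allow for on a next step of the class.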